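The question is what number the barrier of this step takes, and how that number depends on what is counted and at which level of theory.

In `C/[C:6](C1CCCC1)=[S+:3]\[O-:2]`, C6 carries a methyl group and a cyclopentyl ring and is doubly bonded to S3, while S3 bears a formal positive charge and its neighbour O2 a formal negative charge. In `FC(F)(F)[C:8]#[CH:4]`, C8 carries the trifluoromethyl group and C4 carries a hydrogen at the end of the triple bond. The step as drawn joins the two: `C/[C:6](C1CCCC1)=[S+:3]\[O-:2].FC(F)(F)[C:8]#[CH:4]>>C[C@:6]1(C2CCCC2)[S:3][O:2][C:8](C(F)(F)F)=[CH:4]1`. As drawn, from left to right, this step is a 1,3-dipolar cycloaddition of a sulfine (a thiocarbonyl oxide) to an alkyne. Two bonds form, C6-C4 and O2-C8. C6-S3 drops to a single bond and C4-C8 drops to a double bond. The product is a ring of five atoms: C6, S3, O2, C8 and C4.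

How high does the saddle point stand above the separated molecules? How far does that figure move with the kind of energy, and how far with the level of theory?

What follows is electronic energy at ωB97M-V/def2-TZVP on geometries from B3LYP-D3(BJ)/def2-SVP in the gas phase wherever nothing else is named, with each barrier counted from the separated molecules. The saddle point carries a barrier in electronic energy above the separated molecules at ωB97M-V/def2-TZVP//B3LYP-D3(BJ)/def2-SVP in the gas phase that comes to 21.2 kcal/mol.

Now the kinds of energy, starting from that bare electronic energy. Zero-point energy is the vibrational energy that a molecule keeps even in its lowest vibrational state. Counting it, the calculation arrives at a barrier in electronic energy with zero-point energy above the separated molecules at ωB97M-V/def2-TZVP//B3LYP-D3(BJ)/def2-SVP in the gas phase that comes to 22.1 kcal/mol. Enthalpy brings a barrier in enthalpy above the separated molecules at ωB97M-V/def2-TZVP//B3LYP-D3(BJ)/def2-SVP in the gas phase that comes to 21.5 kcal/mol. Free energy comes next, with a barrier in free energy (harmonic, 1 atm) above the separated molecules at ωB97M-V/def2-TZVP//B3LYP-D3(BJ)/def2-SVP in the gas phase that comes to 35.2 kcal/mol. The treatment of the low modes enters with a barrier in free energy (low modes after Grimme, 1 atm) above the separated molecules at ωB97M-V/def2-TZVP//B3LYP-D3(BJ)/def2-SVP in the gas phase that comes to 36.0 kcal/mol. The standard state is the remaining choice, and it brings a barrier in free energy (harmonic, 1 M) above the separated molecules at ωB97M-V/def2-TZVP//B3LYP-D3(BJ)/def2-SVP in the gas phase that comes to 33.3 kcal/mol. With both choices in place, the step has a barrier in free energy (low modes after Grimme, 1 M) above the separated molecules at ωB97M-V/def2-TZVP//B3LYP-D3(BJ)/def2-SVP in the gas phase that comes to 34.1 kcal/mol.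

The same passage can also be read as shifts at the level of the geometry. Going from electronic energy to free energy (harmonic, 1 atm) at B3LYP-D3(BJ)/def2-SVP in the gas phase raises the barrier, counted from the separated molecules, by 14.0 kcal/mol. Going from electronic energy to free energy (low modes after Grimme, 1 M) at B3LYP-D3(BJ)/def2-SVP in the gas phase raises the barrier, counted from the separated molecules, by 12.9 kcal/mol.

Now the levels of theory, with the geometries held fixed. On the geometries optimised at B3LYP-D3(BJ)/def2-SVP, the saddle point's and those of the minima on both sides, the barrier in electronic energy above the separated molecules in the gas phase comes to 11.6 kcal/mol at B3LYP-D3(BJ)/def2-SVP, 11.3 kcal/mol at B3LYP-D3(BJ)/6-31G(d), 11.2 kcal/mol at PBE0-D3(BJ)/def2-SVP, 19.3 kcal/mol at ωB97X-D/6-311+G(d,p) and 21.2 kcal/mol at ωB97M-V/def2-TZVP. Each of the other levels can be set against the level of the geometry. To begin with, going from B3LYP-D3(BJ)/def2-SVP to B3LYP-D3(BJ)/6-31G(d)//B3LYP-D3(BJ)/def2-SVP, in electronic energy in the gas phase, moves the barrier, counted from the separated molecules, by 0.3 kcal/mol, which counts as about the same. Next, going from B3LYP-D3(BJ)/def2-SVP to PBE0-D3(BJ)/def2-SVP//B3LYP-D3(BJ)/def2-SVP, in electronic energy in the gas phase, moves the barrier, counted from the separated molecules, by 0.4 kcal/mol, which counts as about the same. Then, going from B3LYP-D3(BJ)/def2-SVP to ωB97X-D/6-311+G(d,p)//B3LYP-D3(BJ)/def2-SVP, in electronic energy in the gas phase, raises the barrier, counted from the separated molecules, by 7.6 kcal/mol.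

The step leads to the ring. It has a reaction energy of -60.3 kcal/mol in electronic energy between the minima at the two ends of the path at B3LYP-D3(BJ)/def2-SVP in the gas phase. The path shows a reaction energy of -51.7 kcal/mol in electronic energy between the minima at the two ends of the path at ωB97M-V/def2-TZVP//B3LYP-D3(BJ)/def2-SVP in the gas phase.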